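On seeing `COC/[CH:3]=[CH:2]/[CH:7]=[CH2:5].CCOC(=O)[C:4]#[CH:8]>>CCOC(=O)[C:4]1=[CH:8][C@H:3](COC)[CH:2]=[CH:7][CH2:5]1`, the first thought goes to the groups that stand on the reacting carbons. An ester group sits on C4, one end of the alkyne. A methoxymethyl group sits on C3, one end of the chain C5, C7, C2, C3. C8 carries only a hydrogen, and C5 is a bare methylene end in the product.

As drawn, from left to right, this step is a Diels-Alder reaction with an alkyne as the dienophile.

Turning an acyl group about its bond to the alkyne carbon can give more than one saddle point, and only one of them is given here, so its barrier is not shown to be the lowest; in a check of twelve reactions of ester and ketone alkynes (b3lyp-d3bj with def2-svp, three starts each, one group turned) two or three were found, the next about as high as the lowest on ten.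

Which atoms are tied together? Partner A is `[CH2:5]=[CH:7]/[CH:2]=[CH:3]/COC`, which bears C2, C3, C5 and C7, and partner B is `[CH:8]#[C:4]C(=O)OCC`, which bears C4 and C8. Two bonds form, C5-C4 and C3-C8, and they close a ring of six carbons: C4, C8, C3, C2, C7 and C5. In the drawn product, C7-C2 rises to a double bond, while C5-C7 and C2-C3 each drop to a single bond. The former alkyne stays in the ring as the double bond C4-C8, and the ester group stays on C4.

How high should the climb be? The forecaster reasoned that the ester group would draw electrons from the alkyne and lower its empty orbital. It thought the methoxymethyl group would donate only weakly through its methylene, and it expected a limited electronic match. The forecaster argued that a triple bond would be stiff and would push the barrier up a little. From these points the forecaster guessed a single figure for the barrier.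

Which forming bond should be the shorter at the transition state? The forecaster reasoned that C5-C4 would be the shorter, with C4 mistaken for the alkyne carbon poorest in electrons, which in this ester is the far carbon C8, and with C5 taken as the open, unsubstituted end. The forecaster reasoned that C3-C8 would stay the longer, and it pictured the methoxymethyl group on C3 and, on the same mistaken premise, the polarization of the alkyne as holding that bond back.

Where on the path should the transition state lie? The forecaster reasoned that both forming bonds would still be far from their final lengths and that the step would release energy, so it expected an early transition state.

How high is the climb in the calculation? Here the level is ωB97M-V/def2-TZVP//B3LYP-D3(BJ)/def2-SVP in the gas phase, energies are told in electronic energy and a barrier is measured from the separated molecules, save where something else is named. The saddle point carries a single imaginary frequency of 454i cm-1. One estimate comes to a barrier of 11.8 kcal/mol at B3LYP-D3(BJ)/def2-SVP in the gas phase, in electronic energy, above the separated molecules. The figure for the step itself is a barrier of 18.1 kcal/mol at ωB97M-V/def2-TZVP//B3LYP-D3(BJ)/def2-SVP in the gas phase, in electronic energy, above the separated molecules. The blind forecast of 21.0 kcal/mol for the barrier in electronic energy above the separated molecules at ωB97M-V/def2-TZVP//B3LYP-D3(BJ)/def2-SVP in the gas phase was 2.9 kcal/mol too high.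

And the far side of the path? The ring comes with a reaction energy of -70.4 kcal/mol at ωB97M-V/def2-TZVP//B3LYP-D3(BJ)/def2-SVP in the gas phase, in electronic energy, between the separate, relaxed molecules of the two sides.

How long are the two forming bonds at the saddle point? The optimised structure has C5-C4 at 2.39 Å at the transition state. The forecast of 2.18 Å for C5-C4 was 0.21 Å too short. Beside it stands C3-C8 at 2.17 Å. The forecast of 2.38 Å for C3-C8 was 0.21 Å too long. The ring in the product then has C5-C4 at 1.51 Å at the product end of the path and C3-C8 at 1.50 Å.

Which pair of orbitals faces each other across the two partners? The calculation pairs the HOMO of partner A at -6.4 eV at B3LYP-D3(BJ)/def2-SVP with the LUMO of partner B at -1.4 eV at B3LYP-D3(BJ)/def2-SVP. The gap from the HOMO of partner A to the LUMO of partner B at B3LYP-D3(BJ)/def2-SVP, 5.1 eV, is smaller than the gap from the HOMO of partner B to the LUMO of partner A at B3LYP-D3(BJ)/def2-SVP, 6.7 eV.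

How much charge crosses between the partners? By bond order is meant the Wiberg bond order in the IAO basis, by charge the IAO charge, at B3LYP-D3(BJ)/def2-SVP. Partner A has given up 0.11 e of charge at the transition state, and partner B has taken up 0.11 e of charge at the transition state.

What does bending the two partners into their saddle-point shapes cost? The electronic distortion energy of partner A at B3LYP-D3(BJ)/def2-SVP in the gas phase, 18.4 kcal/mol, is larger than that of partner B, 9.8 kcal/mol. Set against this stands an electronic interaction energy of -16.5 kcal/mol between the two distorted partners at the transition state at B3LYP-D3(BJ)/def2-SVP in the gas phase.

How far have the bonds come at the saddle point? The two new bonds show a C5-C4 bond order of 0.24 at the transition state and a C3-C8 bond order of 0.35. Along the chain of partner A the calculation has a C7-C2 bond order of 1.33, a C5-C7 bond order of 1.60 and a C2-C3 bond order of 1.50. The alkyne bond comes with a C4-C8 bond order of 2.47. Along the path the bonds change in one stage. C5-C4 has made 23% of its change in bond order at the transition state, and C3-C8 has made 34% of its change in bond order. On average the two forming bonds stand at 29% of their change in bond order. The blind forecast that the transition state would be early holds: the transition state is early.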